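`C[C:2]#[N+:6][CH-:1]/[CH:3]=[C:4](/c1ncco1)[CH3:7]`

How far has H7 travelled between its two carbons when the transition state is reached? I start from the drawing: `C[C:2]#[N+:6][CH-:1]/[CH:3]=[C:4](/c1ncco1)[CH3:7]>>C/[CH:2]=[N:6]/[CH:1]=[CH:3]\[C:4](c1ncco1)=[CH2:7]`. The step drawn here, read from left to right, is a [1,6] shift of hydrogen from a methyl group, cis to the dipole on the far carbon of the vinyl group, to the nitrile carbon of a C-vinyl nitrile ylide, giving a 2-azatriene.

I read the left side atom by atom. C2 carries a methyl group and a triple bond to N6. N6 bears the formal plus charge. C1, next to N6, bears the formal minus charge. C1 is joined to C3, and C3 is double-bonded to C4. C4 holds an oxazole ring and the methyl carbon C7. H7 is one of the three hydrogens on C7.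

Now I read the right side. The former H7 stands on C2. One bond forms, H7-C2. One bond breaks, H7-C7. Among the other bonds, C7-C4 rises to a double bond and C3-C1 rises to a double bond. C4-C3 drops to a single bond, and C2-N6 drops from a triple to a double bond.

That leaves me with open questions. How long are the two bonds to H7 at the transition state? Has one of them come further than the other? Where does the transition state lie between the two ends? How high is it?

I begin with the distances. The two ends of the path frame them, with H7-C7 measuring 1.10 Å at the reactant end of the path and H7-C2 measuring 1.11 Å at the product end of the path. Now the transition state. H7-C7 at the transition state, 1.30 Å, is shorter than H7-C2, 1.41 Å.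

Distances leave the progress open, so I turn to bonding. Here bond orders are Wiberg bond orders in the IAO basis and charges are IAO charges, at B3LYP-D3(BJ)/def2-SVP. The optimised structure has an H7-C2 bond order of 0.40 at the transition state and an H7-C7 bond order of 0.53. H7-C2 stands at 43% of its change in bond order, and H7-C7 stands at 45% of its change in bond order. At the transition state, H7-C7 and H7-C2 are about equally far along. I also note a synchronicity of 0.98 at the transition state.

What about the carbon chain? It carries a C7-C4 bond order of 1.23 at the transition state, a C3-C1 bond order of 1.37 and a C4-C3 bond order of 1.42.

Does H7 pick up charge on its way across? The calculation has 0.13 e on H7 at the reactant end of the path and 0.12 e on H7 at the transition state.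

Now the position and the shape of the path. The transition state is central, and the path has a single stage.

I am ready for the height. What follows is electronic energy at ωB97M-V/def2-TZVP on geometries from B3LYP-D3(BJ)/def2-SVP in the gas phase, with each barrier counted from the minimum at the reactant end of the path, wherever nothing else is named. The calculation gives a barrier that comes to 13.7 kcal/mol in electronic energy above the minimum at the reactant end of the path at ωB97M-V/def2-TZVP//B3LYP-D3(BJ)/def2-SVP in the gas phase.

Where does the step end? For the whole step I get a reaction energy that comes to -20.5 kcal/mol in electronic energy between the minima at the two ends of the path at ωB97M-V/def2-TZVP//B3LYP-D3(BJ)/def2-SVP in the gas phase.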